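`CC(=O)[C:8]#[N+:9][O-:7].c1csc([C:3]#[CH:5])c1`

Two bonds have to be made: C8-C5 forms and O7-C3 forms. No bond is marked as broken. The partners are `CC(=O)[C:8]#[N+:9][O-:7]`, in which C8, N9 and O7 stand in a row next to an acetyl group, and `c1csc([C:3]#[CH:5])c1`, whose alkyne carbon C3 carries the thiophene ring while C5 carries a hydrogen. The product `CC(=O)[c:8]1[n:9][o:7][c:3](-c2cccs2)[cH:5]1` holds a new ring of five atoms as drawn.

At the saddle point the reacting atoms form a ring of five atoms. How high does this point lie above the two molecules? And how does the answer depend on what is counted as energy?

A convention is needed at this point: unless something else is named, an energy here is an electronic energy at ωB97M-V/def2-TZVP on geometries from B3LYP-D3(BJ)/def2-SVP in the gas phase, and a barrier is counted from the separated molecules. For this step the calculation finds an 11.5 kcal/mol barrier in electronic energy above the separated molecules at ωB97M-V/def2-TZVP//B3LYP-D3(BJ)/def2-SVP in the gas phase.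

What does the vibrating molecule add? Zero-point energy is the vibrational energy that a molecule keeps even in its ground state of motion. With it included, the same saddle point has an 11.8 kcal/mol barrier in electronic energy with zero-point energy above the separated molecules at ωB97M-V/def2-TZVP//B3LYP-D3(BJ)/def2-SVP in the gas phase.

What about the thermal terms? The next kind in the sequence is an 11.7 kcal/mol barrier in enthalpy above the separated molecules at ωB97M-V/def2-TZVP//B3LYP-D3(BJ)/def2-SVP in the gas phase.

Where does the free energy put it? In the harmonic treatment, going from electronic energy to free energy (harmonic, 1 atm) at B3LYP-D3(BJ)/def2-SVP in the gas phase raises the barrier, counted from the separated molecules, by 11.8 kcal/mol. Computed on the home energies, the result is a 23.3 kcal/mol barrier in free energy (harmonic, 1 atm) above the separated molecules at ωB97M-V/def2-TZVP//B3LYP-D3(BJ)/def2-SVP in the gas phase.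

Does the handling of the low modes matter? With them treated after Grimme the step shows a 24.8 kcal/mol barrier in free energy (low modes after Grimme, 1 atm) above the separated molecules at ωB97M-V/def2-TZVP//B3LYP-D3(BJ)/def2-SVP in the gas phase.

And the standard state? The same treatment at the other standard state yields a 22.9 kcal/mol barrier in free energy (low modes after Grimme, 1 M) above the separated molecules at ωB97M-V/def2-TZVP//B3LYP-D3(BJ)/def2-SVP in the gas phase.

What do other levels give for the same structures? Side by side, on the geometries optimised at B3LYP-D3(BJ)/def2-SVP, the saddle point's and those of the minima on both sides, the barrier in electronic energy above the separated molecules in the gas phase comes to 3.8 kcal/mol at B3LYP-D3(BJ)/def2-SVP, 11.0 kcal/mol at M06-2X/6-311+G(d,p), 10.9 kcal/mol at ωB97X-D/6-311+G(d,p), 9.6 kcal/mol at ωB97X-D/def2-SVP and 11.5 kcal/mol at ωB97M-V/def2-TZVP. Against the level of the geometry itself, in electronic energy in the gas phase, the change from B3LYP-D3(BJ)/def2-SVP to M06-2X/6-311+G(d,p)//B3LYP-D3(BJ)/def2-SVP raises the barrier, counted from the separated molecules, by 7.2 kcal/mol. Likewise, in electronic energy in the gas phase, the change from B3LYP-D3(BJ)/def2-SVP to ωB97X-D/6-311+G(d,p)//B3LYP-D3(BJ)/def2-SVP raises the barrier, counted from the separated molecules, by 7.0 kcal/mol.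

What does a surrounding medium do? For one continuum, going from the gas phase to the SMD (solvation model based on density) continuum model of toluene at B3LYP-D3(BJ)/def2-SVP, in electronic energy, raises the barrier, counted from the separated molecules, by 1.4 kcal/mol. For the other solvent, going from the gas phase to the SMD (solvation model based on density) continuum model of acetonitrile at B3LYP-D3(BJ)/def2-SVP, in electronic energy, raises the barrier, counted from the separated molecules, by 2.1 kcal/mol.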